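This case is best read as a test of what structures alone allow. The forecaster could see the reactants, the product, the bonds that change, the level and the medium; it could see no energy, no length, no bond order and no charge from the calculation. The reaction as drawn is `[CH:3]#[N+:2][O-:5].O=C(OCc1ccccc1)[CH:1]=[CH2:6]>>O=C(OCc1ccccc1)[C@@H:1]1[O:5][N:2]=[CH:3][CH2:6]1`.

As drawn, from left to right, this step is a 1,3-dipolar cycloaddition of a nitrile oxide to an alkene. Partner A is `[CH:3]#[N+:2][O-:5]`, which bears N2, C3 and O5, and partner B is `[CH2:6]=[CH:1]C(=O)OCc1ccccc1`, which bears C1 and C6.

In the drawing, N2 carries a formal positive charge and O5 a formal negative one, and C3 and O5 stand at the two ends of a chain of three heavy atoms. The ester group stands on C1, and C6 is the methylene end of the carbon-carbon double bond. Two bonds form, C3-C6 and O5-C1, and the product holds a ring of five atoms: C1, O5, N2, C3 and C6. The triple bond C3-N2 of partner A is drawn double in that ring, and C6-C1 drops to a single bond. Three questions remain open from the drawing: how high the climb is, how long the two forming bonds are at the transition state, and where that point lies between the two ends of the path.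

The forecaster reasoned that the barrier would be governed largely by the distortion needed to bend the linear dipole and to pyramidalize the alkene carbons. It thought that the ester would lower the empty orbital of the alkene and would favour the interaction with the filled orbital of the dipole. It also judged that the small size of the parent dipole would work against that gain. The forecaster expected an asynchronous transition state. It mistook the dipole carbon C3 for the nucleophilic end, which in a nitrile oxide is the oxygen, and reasoned that C3 would engage the electrophilic terminal carbon C6 first, so C3-C6 should be the shorter of the two forming bonds and O5-C1 should lag. The forecaster assumed that both forming bonds would still be long at the transition state and that the alkene would be only modestly pyramidalized. It concluded that this geometry would lie closer to the reactants than to the product and that the transition state would be early.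

For what follows, energies are given in electronic energy at ωB97M-V/def2-TZVP//B3LYP-D3(BJ)/def2-SVP in the gas phase and a barrier is counted from the separated molecules, unless something else is named. Over the whole step, the calculation arrives at a reaction energy of -46.6 kcal/mol in electronic energy between the separate, relaxed molecules of the two sides at ωB97M-V/def2-TZVP//B3LYP-D3(BJ)/def2-SVP in the gas phase. The climb can be taken apart into the deformation of each partner and the interaction between the deformed pair. The 15.6 kcal/mol of electronic energy to distort partner A, the 4.4 kcal/mol of electronic energy to distort partner B and the electronic interaction energy of -13.5 kcal/mol between them add up to the barrier of 6.5 kcal/mol in electronic energy above the separated molecules at B3LYP-D3(BJ)/def2-SVP in the gas phase. The reference figure for the climb is a barrier of 11.5 kcal/mol in electronic energy above the separated molecules at ωB97M-V/def2-TZVP//B3LYP-D3(BJ)/def2-SVP in the gas phase. The blind forecast of 12.0 kcal/mol for the barrier in electronic energy above the separated molecules at ωB97M-V/def2-TZVP//B3LYP-D3(BJ)/def2-SVP in the gas phase came out 0.5 kcal/mol too high, which counts as a hit.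

The geometry comes next. At the transition state the reacting atoms form a ring of five atoms, and the carbonyl oxygen on C1 lies on the same side of its bond to C1 as the double bond C6-C1, the arrangement called s-cis. The optimised transition state has C3-C6 measuring 2.15 Å at the transition state. The forecast of 2.20 Å for C3-C6 came out 0.05 Å too long, which counts as a hit. On the oxygen side the same structure has O5-C1 measuring 2.45 Å. The forecast of 2.50 Å for O5-C1 came out 0.05 Å too long, which counts as a hit. For comparison, the ring of the product has C3-C6 measuring 1.50 Å at the product end of the path and O5-C1 measuring 1.46 Å.

That leaves the position of the transition state along the path. In this last part, charges are IAO charges and bond orders are Wiberg bond orders in the IAO basis, at B3LYP-D3(BJ)/def2-SVP. The path has a single stage. The two partners carry a net charge of 0.02 e on partner A at the transition state and a net charge of -0.02 e on partner B at the transition state. The two forming bonds show a C3-C6 bond order of 0.33 at the transition state and an O5-C1 bond order of 0.18. The bonds that the partners bring to the reaction show a C3-N2 bond order of 2.15, a C6-C1 bond order of 1.62 and an N2-O5 bond order of 1.45. Along the path C3-C6 changes before O5-C1. In terms of progress, C3-C6 has made 32% of its change in bond order at the transition state, and O5-C1 has made 19% of its change in bond order. On average the two forming bonds stand at 26% of their change in bond order. The blind forecast that the transition state would be early holds: the transition state is early.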